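`C[C:6]#[N+:4][CH2-:8].CC(C)[C:2]#[C:3]C>>CC(C)[C:2]1=[C:3](C)[C:6](C)=[N:4][CH2:8]1`

`[CH:6]#[N+:4][CH2-:8].CC(C)[C:2]#[C:3]C>>CC(C)[C:2]1=[C:3](C)[CH:6]=[N:4][CH2:8]1`

The two reactions drawn here belong to one class: read from left to right, each is a 1,3-dipolar cycloaddition of a nitrile ylide to an alkyne.

The single change between the two: C6 carries a methyl group in the methyl member and a hydrogen atom in the hydrogen member. That group sits directly on a reacting atom: C6 is one end of the new C6-C3 bond. In each member the ylide is drawn with C6 as the nitrile carbon, a positive charge on N4, and a negative charge on C8, a methylene end bonded to N4. The alkyne partner is identical in the two members: C2 bears an isopropyl group and C3 a methyl group, which is not the group that varies. Two bonds form, the same two in each member: C6-C3 and C8-C2. None breaks as drawn. C3-C2 is a triple bond in the alkyne and a double bond in the product, and the carbon-nitrogen triple bond of the ylide is drawn as a double bond in the product. Each product is a neutral five-membered ring of C2, C3, C6, N4 and C8, with C8 as a ring methylene between N4 and C2. The isopropyl group stays on C2, the methyl group stays on C3, and the varied group stays on C6.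

The barriers are given in electronic energy, all of them at B3LYP-D3(BJ)/def2-SVP; no lower barrier is named where the two lie within 1.0 kcal/mol; either member's barrier starts from the separated molecules; the energies in both media rest on the geometries optimised in the gas phase.

The methyl member's barrier stands at 9.0 kcal/mol and the hydrogen member's at 10.1 kcal/mol in the gas phase; between the two lies a gap of 1.1 kcal/mol, the methyl member being the lower.

For the methyl member the barrier in a conductor-like polarizable continuum model of acetonitrile is 10.7 kcal/mol, for the hydrogen member it is 12.5 kcal/mol, a gap of 1.8 kcal/mol with the methyl member as the lower.

The barriers move by +1.7 kcal/mol for the methyl member and by +2.4 kcal/mol for the hydrogen member between the gas phase and the conductor-like model of acetonitrile; taken as the hydrogen member's barrier less the methyl member's, the gap is +1.1 kcal/mol in the gas phase and +1.8 kcal/mol in the conductor-like model of acetonitrile, a move of 0.7 kcal/mol.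

Over 136 counted pairs, made of 153 reactions of this class, barriers move by 1.8 kcal/mol in the median, gaps by 0.5 kcal/mol, each taken without its sign; in eight of ten pairs the gap moves by 0.9 kcal/mol at most; 99 of the pairs have a gap that is called in the gas phase: in the conductor-like model of acetonitrile the order is kept in 89 of these, turned round in none and too close to call in 10; this pair is among those counted.

Turning to a further pair of the class, what the gap is in the gas phase serves as the estimate in the conductor-like model of acetonitrile, and eight of ten stay within 0.9 kcal/mol of that; a barrier by itself moves by 1.8 kcal/mol in the median, at least twice as far as a gap (0.5 kcal/mol); none of these numbers says how accurate the continuum model is.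

For this pair the gap's move is 0.7 kcal/mol: within the 0.9 kcal/mol that covers eight cases of ten; the pair's order holds: the methyl member has the lower barrier in the gas phase and in the conductor-like model of acetonitrile.

How often such an estimate holds was counted on some computed cases of the class; for further cases it may hold less often.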